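The bonds to follow in `[CH2:9]=[CH2:3].O=[N+]([O-])c1cccc([C:2](=[O:1])[O:6][OH:8])c1>>[CH2:9]1[CH2:3][O:8]1.O=[N+]([O-])c1cccc([C:2]([OH:1])=[O:6])c1` are these: C9-O8, C3-O8 and H8-O1 form, while O8-H8 and O8-O6 break. The step drawn here, read from left to right, is an epoxidation of an alkene by a peracid (the Prilezhaev reaction). O8 starts out bonded to O6 and H8 and ends up bonded to C9 and C3. H8 moves over to O1. In the same step C9-C3 drops to a single bond, C2-O1 drops to a single bond and O6-C2 rises to a double bond. The product `C1CO1` is a three-membered ring, and the other product is the acid `O=C(O)c1cccc([N+](=O)[O-])c1`. The nitro group on the benzene ring keeps all its bonds as drawn.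

How high does the saddle point of this step stand, and does that number change with the kind of energy or with the starting point of the count? The level is ωB97M-V/def2-TZVP//B3LYP-D3(BJ)/def2-SVP in the gas phase, the energies are given in electronic energy and a barrier is counted from the separated molecules, unless something else is named. For this step the calculation finds a 23.3 kcal/mol barrier in electronic energy above the separated molecules at ωB97M-V/def2-TZVP//B3LYP-D3(BJ)/def2-SVP in the gas phase.

What happens once vibrations enter the count? Zero-point energy is the vibrational energy that a molecule keeps even in its lowest vibrational state. With this term included, the saddle point stands at a 23.7 kcal/mol barrier in electronic energy with zero-point energy above the separated molecules at ωB97M-V/def2-TZVP//B3LYP-D3(BJ)/def2-SVP in the gas phase. At B3LYP-D3(BJ)/def2-SVP in the gas phase, electronic energy with zero-point energy in place of electronic energy moves the barrier, counted from the separated molecules, by 0.4 kcal/mol: the two values count as about the same.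

Enthalpy comes next, and the saddle point now stands at a 23.3 kcal/mol barrier in enthalpy above the separated molecules at ωB97M-V/def2-TZVP//B3LYP-D3(BJ)/def2-SVP in the gas phase.

And free energy? With every vibration treated as harmonic, the computed value is a 33.5 kcal/mol barrier in free energy (harmonic, 1 atm) above the separated molecules at ωB97M-V/def2-TZVP//B3LYP-D3(BJ)/def2-SVP in the gas phase. At B3LYP-D3(BJ)/def2-SVP in the gas phase, free energy (harmonic, 1 atm) in place of electronic energy raises the barrier, counted from the separated molecules, by 10.2 kcal/mol.

What do the low modes do to this value? Handled after Grimme, they give a 34.4 kcal/mol barrier in free energy (low modes after Grimme, 1 atm) above the separated molecules at ωB97M-V/def2-TZVP//B3LYP-D3(BJ)/def2-SVP in the gas phase.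

The standard state remains as the last choice among the kinds of energy. Under the other standard state the two treatments give a 31.6 kcal/mol barrier in free energy (harmonic, 1 M) above the separated molecules at ωB97M-V/def2-TZVP//B3LYP-D3(BJ)/def2-SVP in the gas phase and a 32.5 kcal/mol barrier in free energy (low modes after Grimme, 1 M) above the separated molecules at ωB97M-V/def2-TZVP//B3LYP-D3(BJ)/def2-SVP in the gas phase.

From where is the barrier counted? The two partners can also start from the complex that they form, and this minimum is the reactant end of the path. Counted from there, the saddle point stands at a 26.9 kcal/mol barrier in electronic energy above the complex of the two partners at ωB97M-V/def2-TZVP//B3LYP-D3(BJ)/def2-SVP in the gas phase. The same zero, with low modes after Grimme, gives a 28.4 kcal/mol barrier in free energy (low modes after Grimme, 1 atm) above the complex of the two partners at ωB97M-V/def2-TZVP//B3LYP-D3(BJ)/def2-SVP in the gas phase.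

How far apart do the two zeros lie? Counted from the complex of the two partners the barrier in electronic energy at B3LYP-D3(BJ)/def2-SVP in the gas phase is 5.0 kcal/mol higher than counted from the separated molecules. One caution: in a basis of this size each partner borrows the other's basis functions once the two are close, which lowers the complex and the transition state by a few kcal/mol against the separated molecules (basis-set superposition).

Where does the step lead? The step shows a reaction energy that comes to -59.4 kcal/mol in electronic energy between the minima at the two ends of the path at B3LYP-D3(BJ)/def2-SVP in the gas phase. The step has a reaction energy that comes to -57.9 kcal/mol in electronic energy between the minima at the two ends of the path at ωB97M-V/def2-TZVP//B3LYP-D3(BJ)/def2-SVP in the gas phase.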